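`Clc1ccc(/[CH:1]=[CH:2]/[CH2:8][O:7][C:9]#[N:4])cc1`

Six atoms carry every change in this step: C1, C2, C8, O7, C9 and N4, and at the saddle point these reacting atoms form a ring of six. The starting molecule is `Clc1ccc(/[CH:1]=[CH:2]/[CH2:8][O:7][C:9]#[N:4])cc1`, in which the methylene carbon C8 holds the oxygen O7 of a cyanate group, and the nitrogen N4 stands at the open end of that group.

What must happen to reach `Clc1ccc([C@@H:1]([N:4]=[C:9]=[O:7])[CH:2]=[CH2:8])cc1`? N4-C1 forms and O7-C8 breaks. Within the chain of three carbons, C2-C1 drops to a single bond and C8-C2 rises to a double bond. Within the migrating group, N4-C9 drops to a double bond and C9-O7 rises to a double bond. The nitrogen ends up on the carbon that bears the chlorophenyl ring, and C8 becomes a terminal alkene carbon.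

At which level were the structures found? The saddle point and the minima on both sides were optimised at B3LYP-D3(BJ)/def2-SVP in the gas phase; the other two levels are single points on those structures. A convention for the energies is needed here: unless something else is named, an energy here is an electronic energy at B3LYP-D3(BJ)/def2-SVP in the gas phase, and a barrier is counted from the reactant at its lowest located minimum.

How much does the height of the saddle point depend on the level that evaluates it? The hybrid with the same basis set comes next in the sequence of names: in electronic energy in the gas phase, the change from B3LYP-D3(BJ)/def2-SVP to PBE0-D3(BJ)/def2-SVP//B3LYP-D3(BJ)/def2-SVP raises the barrier, counted from the reactant at its lowest located minimum, by 3.8 kcal/mol.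

And what does the third level, with its triple-zeta basis set, do? For this saddle point, in electronic energy in the gas phase, the change from B3LYP-D3(BJ)/def2-SVP to ωB97M-V/def2-TZVP//B3LYP-D3(BJ)/def2-SVP raises the barrier, counted from the reactant at its lowest located minimum, by 5.1 kcal/mol.

Which barriers stand behind these two shifts? In the same sequence of levels, keeping the structures of the saddle point and of the minima on both sides as B3LYP-D3(BJ)/def2-SVP gave them, the barrier in electronic energy above the reactant at its lowest located minimum in the gas phase is 12.9 kcal/mol at B3LYP-D3(BJ)/def2-SVP, 16.7 kcal/mol at PBE0-D3(BJ)/def2-SVP and 18.0 kcal/mol at ωB97M-V/def2-TZVP.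

What of the energy set free between the two minima? At the level of the geometry the calculation gives a reaction energy in electronic energy between the separate, relaxed molecules of the two sides at B3LYP-D3(BJ)/def2-SVP in the gas phase that comes to -25.8 kcal/mol. The second level yields a reaction energy in electronic energy between the separate, relaxed molecules of the two sides at PBE0-D3(BJ)/def2-SVP//B3LYP-D3(BJ)/def2-SVP in the gas phase that comes to -27.9 kcal/mol. The third level has a reaction energy in electronic energy between the separate, relaxed molecules of the two sides at ωB97M-V/def2-TZVP//B3LYP-D3(BJ)/def2-SVP in the gas phase that comes to -23.6 kcal/mol.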